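`C[N+:2](C)([C@H:1](c1cc(F)cc(F)c1)[CH:3]=[CH2:9])[O-:8]`

The bonds to be made and broken, C9-O8 and C1-N2, are read off the reaction as drawn: `C[N+:2](C)([C@H:1](c1cc(F)cc(F)c1)[CH:3]=[CH2:9])[O-:8]>>C[N:2](C)[O:8][CH2:9]/[CH:3]=[CH:1]/c1cc(F)cc(F)c1`. As drawn, from left to right, this step is a [2,3]-Meisenheimer rearrangement of an allylic amine oxide.

The reactant is one uncharged molecule that holds two formal charges: N2 carries the positive charge, and O8, bound to N2 alone, carries the negative charge. N2 has four bonds, to O8, to two methyl groups and to C1. C1 is a stereocentre as drawn, and its four substituents are N2, a hydrogen, C3 and an aryl ring. That ring is a phenyl ring with two fluorine atoms, each meta to C1. C3 bears one hydrogen and is doubly bonded to C9, a terminal methylene carbon with two hydrogens. The reacting atoms form an open chain, O8, N2, C1, C3, C9, with the oxygen at one end and the methylene carbon at the other.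

Four bonds change between this structure and the product. C9-O8 forms and joins the two ends of that chain. C1-N2 breaks and separates the nitrogen from the carbon that bears the aryl ring. C3-C1 rises to a double bond, and C9-C3 drops to a single bond. The bond between nitrogen and oxygen stays in place, no hydrogen changes its atom, and the methyl groups and the aryl ring keep their attachments.

The product carries no formal charges. O8 now links N2 to the methylene carbon C9, and N2 has three bonds. The new double bond joins C3 and C1, with C9 on C3 and the aryl ring on C1 trans across it as drawn, and C1 is no longer a stereocentre.

B3LYP-D3(BJ)/def2-SVP for energies, geometries and harmonic frequencies alike, an ideal gas at 298.15 K and 1 atm; in this class one molecule passes through the saddle point, and barriers count from the reactant at its lowest located minimum. Added here are the changes in zero-point energy and thermal enthalpy and the entropy term, which is minus the temperature times the change in entropy. 6.1 kcal/mol in electronic energy, 5.5 kcal/mol in free energy: a correction of -0.6 kcal/mol. Over 33 counted reactions of the class: a median of -0.9 kcal/mol, -1.8 kcal/mol to -0.3 kcal/mol for four in five; here it lies inside that range. Taking 0.9 kcal/mol off the electronic barrier of each of these reactions gave the one in free energy to within 0.9 kcal/mol in at least four cases in five: the margin to keep. For this reaction the median correction gives 5.2 kcal/mol, the computed barrier 5.5 kcal/mol: a gap of 0.3 kcal/mol, inside the margin. B3LYP-D3(BJ)/def2-SVP puts this step's electronic barrier too low: on the same geometries ωB97M-V/def2-TZVP gives 14.4 kcal/mol.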